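Read from the structures as drawn, the step `C/[CH:5]=[CH:2]/[CH:3]=[CH:7]/Cl.N#C[C:4]#[CH:6]>>C[C@@H:5]1[CH:2]=[CH:3][C@H:7](Cl)[C:4](C#N)=[CH:6]1` has a methyl group on C5 and a chlorine atom on C7, at the two ends of a chain of four carbons with two double bonds, and a cyano group on C4, one carbon of a terminal alkyne whose other carbon, C6, bears a hydrogen atom. As drawn, from left to right, this step is a Diels-Alder reaction with an alkyne as the dienophile. The left side holds two separate molecules: the open-chain diene, whose double bonds C5-C2 and C3-C7 are both drawn trans and are linked through the single bond C2-C3, and the alkyne, whose triple bond is C6-C4. The right side holds one molecule, a six-membered carbon ring with two double bonds. Two bonds are new there: C5-C6 forms between the methyl-bearing end of the diene and the hydrogen-bearing alkyne carbon, and C7-C4 forms between the chlorine-bearing end and the cyano-bearing carbon. No pair of atoms bonded on the left is separated on the right. In the ring, C5-C2 drops to a single bond, C3-C7 drops to a single bond, C2-C3 rises to a double bond, and C6-C4 drops to a double bond. C5 and C7 are stereocentres in the product, each drawn with one defined configuration. In this class two molecules become one; a single level serves throughout, B3LYP-D3(BJ)/def2-SVP in the gas phase, for geometries and harmonic frequencies too; for both reaction energies the reactant side's energy is taken off the product side's: a difference between the separate, relaxed molecules of the two sides; free energies are for ideal gases at 298.15 K, each species at 1 atm. This step's reaction energy is -64.3 kcal/mol in electronic energy and -47.1 kcal/mol in free energy: a correction of +17.2 kcal/mol. +13.5 kcal/mol is the entropy term by itself: two freely moving molecules have become one, which trades translation and rotation for vibration; the rest of the correction, +3.7 kcal/mol, is zero-point energy and thermal enthalpy. Leaving the class aside and counting all 22,021 computed steps in which two molecules become one, none larger than 28 non-hydrogen atoms, +18.1 kcal/mol is the median correction, and from +16.1 kcal/mol to +19.7 kcal/mol lie four in five; for a step whose class is not counted, that gives: electronic reaction energy plus 18.1 kcal/mol, margin 2.0 kcal/mol. That margin comes from the classes counted, most of them cycloadditions, and does not hold for every class: many steps that join two molecules add only about 15 kcal/mol. Counting this class alone, 121 steps give a median correction of +16.6 kcal/mol, four in five between +15.6 kcal/mol and +19.0 kcal/mol; this step lies inside that range. The class's rule gives a further step's reaction energy in free energy as its electronic reaction energy plus 16.6 kcal/mol, give or take 2.4 kcal/mol, that range's farthest reach from its median; such a margin covers the correction alone and says nothing of how accurate either reaction energy is. For this step the count of molecules alone leads to -46.2 kcal/mol, the calculation to -47.1 kcal/mol: a gap of 0.9 kcal/mol, inside the count's margin of 2.0 kcal/mol. The class's rule yields -64.3 kcal/mol plus 16.6 kcal/mol, that is -47.7 kcal/mol, and leaves 0.6 kcal/mol to the computed -47.1 kcal/mol: inside the class's margin of 2.4 kcal/mol; the nearer estimate is the class's.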